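The question: for the step `CC(C)C[C:4]#[N+:5][C-:8](C)[C:1](C)=[O:2]>>CC(C)C[c:4]1[o:2][c:1](C)[c:8](C)[n:5]1`, which bonds change, where does the saddle point lie, and how high is the barrier?

As drawn, C4 carries an isobutyl group and is triply bonded to N5, which bears a formal positive charge. N5 is joined to C8, which bears a formal negative charge and a methyl group. C8 is also bonded to C1, the carbonyl carbon of an acetyl group, which carries a methyl group and the double bond to O2. The chain of O2, C1, C8, N5 and C4 links the two atoms that must meet.

The step drawn here, read from left to right, is a ring closure of a C-acyl nitrile ylide to an oxazole.

The new bond is C4-O2, and it closes the ring. The drawn product holds a five-membered ring and carries no formal charges. In that product, C1-O2 drops to a single bond, C8-C1 rises to a double bond and C4-N5 drops to a double bond.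

Three things remain open. How close are C4 and O2 at the transition state, how far have the bonds changed there, and does charge shift on the two atoms that join?

The optimised structure has C4-O2 measuring 2.47 Å at the transition state, beside C4-O2 measuring 1.36 Å at the product end of the path.

For the extent of change, bond orders are Wiberg bond orders in the IAO basis and charges are IAO charges, at B3LYP-D3(BJ)/def2-SVP. In the calculation, C4-O2 has covered 10% of the way to its product bond order at the transition state, and the structure has C4-O2 with a bond order of 0.18. The other drawn changes appear as C1-O2 with a bond order of 1.64, C8-C1 with a bond order of 1.17 and C4-N5 with a bond order of 2.13.

What of the charges on the joining atoms? The calculation assigns a charge of 0.05 e on C4 at the reactant end of the path and a charge of 0.13 e on C4 at the transition state. The oxygen end carries a charge of -0.47 e on O2 at the reactant end of the path and a charge of -0.47 e on O2 at the transition state.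

Where, then, does the transition state lie between the two ends? The saddle point is early.

That leaves the energies: how high is the climb, and where does the step end? For these, here the level is ωB97X-D/def2-SVP//B3LYP-D3(BJ)/def2-SVP in the gas phase, energies are told in electronic energy and a barrier is measured from the reactant at its lowest located minimum, save where something else is named. The climb comes out as a 2.7 kcal/mol barrier above the reactant at its lowest located minimum, in electronic energy at ωB97X-D/def2-SVP//B3LYP-D3(BJ)/def2-SVP in the gas phase. The step ends with a -48.9 kcal/mol reaction energy between the reactant and the product, each at its lowest located minimum, in electronic energy at ωB97X-D/def2-SVP//B3LYP-D3(BJ)/def2-SVP in the gas phase.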